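`Clc1ccc([C+]([CH:4]=[CH2:3])[CH:7]=[CH2:1])cc1`

Question: what does exchanging the 4-chlorophenyl group for a 3-furyl group do to the ring closure of a cation with two vinyl arms?

Both reactions keep the same reacting frame. A central carbon, drawn with the positive charge, carries two vinyl arms: C4 is bonded to the methylene end C3 in one arm, and C7 is bonded to the methylene end C1 in the other. In both reactions C3-C1 forms, C3-C4 drops to a single bond, C7-C1 drops to a single bond and the bond between the central carbon and C7 rises to a double bond. Each product holds a five-membered ring. Written out, the 4-chlorophenyl member is `Clc1ccc([C+]([CH:4]=[CH2:3])[CH:7]=[CH2:1])cc1>>Clc1ccc(C2=[CH:7][CH2:1][CH2:3][CH+:4]2)cc1` and the 3-furyl member is `c1cc([C+]([CH:4]=[CH2:3])[CH:7]=[CH2:1])co1>>c1cc(C2=[CH:7][CH2:1][CH2:3][CH+:4]2)co1`.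

The one change is the ring group on the central carbon. That carbon is bonded to C4 and C7, and the changed group stands next to these two atoms. Neither C3 nor C1, the atoms of the new bond, is bonded to the central carbon.

Three questions are open. How high is the barrier with each group? How far has C3-C1 come at each transition state? Where does each step end?

For the energies, barriers are counted from the reactant at its lowest located minimum; unless something else is named they are given in electronic energy, in the gas phase, at ωB97M-V/def2-TZVP//B3LYP-D3(BJ)/def2-SVP. Turning to the barrier, from the 3-furyl member to the 4-chlorophenyl member the barrier in electronic energy above the reactant at its lowest located minimum at ωB97M-V/def2-TZVP//B3LYP-D3(BJ)/def2-SVP in the gas phase goes down by 2.2 kcal/mol, from 14.3 kcal/mol to 12.1 kcal/mol.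

Now the two transition states. The bond to examine is C3-C1, the one link that is new in both products. As the measure of its progress, the bond orders are of Wiberg's kind, in the IAO basis, at B3LYP-D3(BJ)/def2-SVP. For this bond, the share of its change in bond order that C3-C1 has made at the transition state of the 3-furyl member, 41%, and that at the transition state of the 4-chlorophenyl member, 41%, are about the same. Along the path as a whole, the transition state is central in both members.

Next comes the end of the step. Both products carry the drawn positive charge on C4, and the changed group stands on the ring carbon bonded to C4 and C7. For the whole step, the reaction energy in electronic energy between the separate, relaxed molecules of the two sides at ωB97M-V/def2-TZVP//B3LYP-D3(BJ)/def2-SVP in the gas phase for the 4-chlorophenyl member, -12.7 kcal/mol, is lower than that for the 3-furyl member, -10.6 kcal/mol.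

The method behind the geometries yields barriers of its own, to be set beside the pair given above. The barrier in electronic energy above the reactant at its lowest located minimum at B3LYP-D3(BJ)/def2-SVP in the gas phase for the 3-furyl member, 16.1 kcal/mol, and that for the 4-chlorophenyl member, 15.1 kcal/mol, are about the same.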